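What does the transition state of `[CH:8]#[N+:3][S-:5].CN(C)[C:6]#[N:9]>>CN(C)[c:6]1[s:5][n:3][cH:8][n:9]1` look like, and how high does it stand?

As drawn, from left to right, this step is a 1,3-dipolar cycloaddition of a nitrile sulfide to a nitrile. Partner A is `[CH:8]#[N+:3][S-:5]`, which bears N3, S5 and C8, and partner B is `CN(C)[C:6]#[N:9]`, which bears C6 and N9.

The answer begins with the drawing. In partner A, C8 carries a hydrogen and a triple bond to N3, and N3 is joined to S5, with N3 drawn positive and S5 negative. In partner B, C6 carries the dimethylamino group and a triple bond to N9. Two bonds form, C8-N9 and S5-C6, and no bond breaks as drawn. The product is a five-membered ring. Around it stand S5, N3, C8, N9 and C6, in that sequence, with the dimethylamino group still on C6 and the hydrogen still on C8.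

Four questions are open. Do the two new bonds grow at one pace? What has become of the two triple bonds at the saddle point? Which partner gives electrons? What does it cost to bend each partner into shape?

The optimised saddle point has 1.91 Å for C8-N9 and 3.03 Å for S5-C6 at the transition state. These two bonds finish as C8-N9 measuring 1.36 Å at the product end of the path and S5-C6 measuring 1.77 Å.

The gauge of progress is the bond order, and by bond order is meant the Wiberg bond order in the IAO basis, by charge the IAO charge, at B3LYP-D3(BJ)/def2-SVP. The two forming bonds stand at C8-N9 with a bond order of 0.40 at the transition state and S5-C6 with a bond order of 0.14. C8-N9 has made 31% of its change in bond order, and S5-C6 has made 12% of its change in bond order. Along the path S5-C6 lags behind C8-N9. The bonds drawn triple in the reactants appear as C8-N3 with a bond order of 2.23 at the transition state and N9-C6 with a bond order of 2.48.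

Where between the two ends does this point lie? On average the two forming bonds stand at 21% of their change in bond order. The transition state is early. The path runs in one stage.

As for the electrons, partner B has given up 0.16 e of charge at the transition state, and partner A has taken up 0.16 e of charge at the transition state.

The remaining questions concern energy. The level is PBE0-D3(BJ)/def2-TZVP//B3LYP-D3(BJ)/def2-SVP in the gas phase and the energies are given in electronic energy, unless something else is named; a barrier is counted from the separated molecules. For the cost of bending, the electronic distortion energy of partner A at B3LYP-D3(BJ)/def2-SVP in the gas phase, 15.7 kcal/mol, is larger than that of partner B, 2.3 kcal/mol. Opposite these costs stands an electronic interaction energy of -16.5 kcal/mol between the two distorted partners at the transition state at B3LYP-D3(BJ)/def2-SVP in the gas phase.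

How high, then, is the step? The calculation gives a barrier in electronic energy above the separated molecules at PBE0-D3(BJ)/def2-TZVP//B3LYP-D3(BJ)/def2-SVP in the gas phase that comes to 2.7 kcal/mol.

Where does it end? The step closes with a reaction energy of -73.2 kcal/mol in electronic energy between the separate, relaxed molecules of the two sides at PBE0-D3(BJ)/def2-TZVP//B3LYP-D3(BJ)/def2-SVP in the gas phase. This step's reaction energy is better taken from ωB97M-V/def2-TZVP, which on the same geometries gives -67.9 kcal/mol.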